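`[Cu:5]<-1(<-[P:4](C)(C)c2ccccc2)(<-[CH:1](c2cccc(C(NCN3CCC(CC3)c3cccc[n+]3[O-])=O)c2)=[CH2:3]1)[B:2]1OCCO1`

The organic partner is a styrene, held side-on to Cu5 through C1 and C3, its ring carrying a meta amide that ends in a piperidine with a pyridine oxide on it. Here are the styrene complex of copper and its product: `[Cu:5]<-1(<-[P:4](C)(C)c2ccccc2)(<-[CH:1](c2cccc(C(NCN3CCC(CC3)c3cccc[n+]3[O-])=O)c2)=[CH2:3]1)[B:2]1OCCO1>>[Cu:5]([C@H:1]([CH2:3][B:2]1OCCO1)c1cccc(C(NCN2CCC(c3[n+]([O-])cccc3)CC2)=O)c1)<-[P:4](C)(c1ccccc1)C`. In the starting complex Cu5 holds dimethylphenylphosphine and a boryl group. The boron B2 sits in a ring with the oxygens of a glycol unit. The change drawn is an insertion of an alkene into a copper-boron bond that leaves copper on the inner carbon. As the drawing has it, C3-B2 forms, and Cu5-B2 and Cu5-C3 break. In the drawn end form, Cu5 holds the phosphine and the benzylic carbon C1, which also bears the aryl ring. The structures and energies were obtained with OrbMol v2, a neural network potential; OrbMol v2 approximates ωB97M-V/def2-TZVPD, and a small network trained at this level on like steps corrected geometries and energies alike. The complex was treated as a singlet at all three points.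

The forecaster saw the drawing, the kind of step, the method and a note on the starting form, but no number. The forecaster judged the boryl group on copper a strong donor whose empty boron orbital could accept electron density from the bound alkene, and it expected an easy migration, with C3 attacking B2 while C1 stayed on Cu5. It reasoned that the small phosphine, a fair donor, left the metal electron-rich and uncrowded, that the aryl group stabilised the developing bond at C1, and that the mildly electron-withdrawing meta amide helped a little. It counted from the bound alkene complex, and so judged that the climb included some lost back-donation and distortion of the alkene but little steric penalty, with the unhindered glycol-derived boryl helping further. It reasoned that a strong carbon-boron sigma bond, replacing the alkene pi bond and the weaker copper-boron bond, made the step strongly downhill. It pictured the product as a benzylic copper species with an exposed metal, perhaps touched by the arene, and it assumed only a modest gain from the amide or the nitrogen oxide folding back onto copper. It expected an early saddle point, yet reasoned that boron had to stay in contact with copper while bridging to C3, which left Cu5-B2 only a modest stretch.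

Barriers are counted from the starting form, as gas-phase electronic energy. The calculation finds a climb of 15.4 kcal/mol to the saddle point. A single starting conformer lies behind the barrier. The forecast of 10.0 kcal/mol for the barrier proved 5.4 kcal/mol too low. The end lies 17.8 kcal/mol below the start, and the guess for the end minus the start, -26.0 kcal/mol, came out 8.2 kcal/mol too low. The same profile holds 33.2 kcal/mol for the reverse step.

Now the bonds around copper, as the calculation has them. Cu5-B2 is 2.03 Å at the start and 2.08 Å in the transition state, and on Cu5-B2 in the transition state the forecaster offered 2.12 Å, which is 0.04 Å too long. Cu5-C3 comes to 2.04 Å in the transition structure, against 2.02 Å at the start and 2.92 Å at the end. Cu5-C1 goes from 2.10 Å through 2.03 Å in the transition state to 1.98 Å. At the transition state Cu5-P4 reads 2.19 Å; it is 2.24 Å at the start and 2.21 Å at the end. The alkene carbons and the new bond come last. C1-C3 passes from 1.39 Å through 1.47 Å at the saddle to 1.54 Å. At the end C3-B2 measures 1.56 Å. The saddle-point length of C3-B2 is left out, as the method fixes it less well.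

For your notes, keep these limits beside the figures. This is a single step of the cycle, from a complex treated as already formed. The drawing set the direction of addition, the calculation did not choose it, and the direction with Cu5 on C3 is not told here. No other reactive group of the molecule was tried.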